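`[N-:8]=[N+:5]=[O:2].CC(C)O[CH:3]=[C:1](C)C`

C3 bears an isopropoxy group and a hydrogen, C1 bears two methyl groups, and a double bond joins them: `CC(C)O[CH:3]=[C:1](C)C`. The other molecule is a chain of three atoms, with N8 at one end, O2 at the other and N5 in the middle: `[N-:8]=[N+:5]=[O:2]`. The whole step as drawn: `[N-:8]=[N+:5]=[O:2].CC(C)O[CH:3]=[C:1](C)C>>CC(C)O[C@H:3]1[N:8]=[N:5][O:2][C:1]1(C)C`.

The step drawn here, read from left to right, is a 1,3-dipolar cycloaddition of nitrous oxide to an alkene.

Two bonds form, O2-C1 and N8-C3, and the product holds a five-membered ring of C1, C3, N8, N5 and O2. C1-C3 and O2-N5 each drop to a single bond.

The forecaster reasoned that this dipole would be a poor partner and that it would resist bending and localising electrons into two new sigma bonds. The alkoxy group should help by raising the occupied orbital of the alkene. The forecaster argued that C1 would be the nucleophilic carbon and that its bond to O2 would use that polarisation poorly. The two methyl groups on C1 should add a further cost. The forecaster concluded that the barrier would sit somewhat below that of an unactivated alkene. Trading two pi bonds for two sigma bonds and a ring should release energy. The dipole would give up its stabilisation and the ring would be a weak heterocycle, so the forecaster expected these losses to offset part of that release.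

For everything below, the level is ωB97M-V/def2-TZVP//B3LYP-D3(BJ)/def2-SVP in the gas phase, the energies are given in electronic energy and a barrier is counted from the separated molecules, unless something else is named. The saddle point, with its ring of five reacting atoms, carries a 29.3 kcal/mol barrier at ωB97M-V/def2-TZVP//B3LYP-D3(BJ)/def2-SVP in the gas phase, in electronic energy, above the separated molecules. As for that height, the blind forecast of 27.0 kcal/mol for the barrier in electronic energy above the separated molecules at ωB97M-V/def2-TZVP//B3LYP-D3(BJ)/def2-SVP in the gas phase was 2.3 kcal/mol too low.

Now the kinds of energy, one at a time. Zero-point energy brings a 30.1 kcal/mol barrier at ωB97M-V/def2-TZVP//B3LYP-D3(BJ)/def2-SVP in the gas phase, in electronic energy with zero-point energy, above the separated molecules. Enthalpy then gives a 29.4 kcal/mol barrier at ωB97M-V/def2-TZVP//B3LYP-D3(BJ)/def2-SVP in the gas phase, in enthalpy, above the separated molecules. Free energy in its harmonic form gives a 41.3 kcal/mol barrier at ωB97M-V/def2-TZVP//B3LYP-D3(BJ)/def2-SVP in the gas phase, in free energy (harmonic, 1 atm), above the separated molecules. With the low modes treated after Grimme, the saddle point carries a 41.5 kcal/mol barrier at ωB97M-V/def2-TZVP//B3LYP-D3(BJ)/def2-SVP in the gas phase, in free energy (low modes after Grimme, 1 atm), above the separated molecules.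

A free energy for molecules dissolved in a solvent refers to a standard state of a mole per litre, where the other convention refers to a pressure of an atmosphere. On that standard state the harmonic treatment gives a 39.4 kcal/mol barrier at ωB97M-V/def2-TZVP//B3LYP-D3(BJ)/def2-SVP in the gas phase, in free energy (harmonic, 1 M), above the separated molecules. The Grimme treatment gives a 39.6 kcal/mol barrier at ωB97M-V/def2-TZVP//B3LYP-D3(BJ)/def2-SVP in the gas phase, in free energy (low modes after Grimme, 1 M), above the separated molecules.

So far every barrier has been counted from the separated molecules. Counted from the complex, the saddle point carries a 33.3 kcal/mol barrier at ωB97M-V/def2-TZVP//B3LYP-D3(BJ)/def2-SVP in the gas phase, in electronic energy, above the complex of the two partners. In free energy with the Grimme treatment, the same zero gives a 35.3 kcal/mol barrier at ωB97M-V/def2-TZVP//B3LYP-D3(BJ)/def2-SVP in the gas phase, in free energy (low modes after Grimme, 1 atm), above the complex of the two partners.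

How far apart do the two zeros lie? Counted from the complex of the two partners the barrier in electronic energy at B3LYP-D3(BJ)/def2-SVP in the gas phase is 5.3 kcal/mol higher than counted from the separated molecules. One caution: in a basis of this size each partner borrows the other's basis functions once the two are close, which lowers the complex and the transition state by a few kcal/mol against the separated molecules (basis-set superposition).

Now where the step leads. The path ends with a reaction energy of -10.0 kcal/mol at ωB97M-V/def2-TZVP//B3LYP-D3(BJ)/def2-SVP in the gas phase, in electronic energy, between the minima at the two ends of the path. The geometry method shows a reaction energy of -3.2 kcal/mol at B3LYP-D3(BJ)/def2-SVP in the gas phase, in electronic energy, between the minima at the two ends of the path. The two sides stand at a reaction energy of -13.8 kcal/mol at ωB97M-V/def2-TZVP//B3LYP-D3(BJ)/def2-SVP in the gas phase, in electronic energy, between the separate, relaxed molecules of the two sides. The blind forecast of -12.0 kcal/mol for the reaction energy in electronic energy between the separate, relaxed molecules of the two sides at ωB97M-V/def2-TZVP//B3LYP-D3(BJ)/def2-SVP in the gas phase was 1.8 kcal/mol too high, which counts as a hit.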